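`C[N:9]([CH:2]=[O:7])[Si:8](C)(C)C`

A: On N9 sit three groups as drawn: a methyl group, the trimethylsilyl group through Si8, and the formyl group through C2. C2 carries a hydrogen and the double-bonded O7, so O7 stands two bonds from N9. The whole step is `C[N:9]([CH:2]=[O:7])[Si:8](C)(C)C>>C/[N:9]=[CH:2]/[O:7][Si:8](C)(C)C`.

B: Which bonds have to change between the two sides?

A: Si8-O7 forms and Si8-N9 breaks. On the drawn structures C2-O7 drops to a single bond, and N9-C2 rises to a double bond. As drawn, from left to right, this step is a 1,3-shift of a silyl group from nitrogen to oxygen.

B: Before any calculation, what would one expect from those structures?

A: The forecaster pictured one continuous migration with silicon five-coordinate at the saddle point. It reasoned that silicon should form its new bond to oxygen first, because that contact was expected to let the bond to nitrogen lengthen.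

B: And the position of the saddle point, and the shape of the path?

A: The forecaster expected a central transition state with silicon about midway between nitrogen and oxygen. It assumed a single stage, since the rearrangement should be continuous from one side to the other with no hidden intermediate. It judged the height of the barrier from the formyl group and the trimethylsilyl group.

B: Then let us follow the path. What do the energies and bond orders refer to?

A: Energies are given in electronic energy at B3LYP-D3(BJ)/def2-SVP in the gas phase, unless something else is named, and a barrier is counted from the minimum at the reactant end of the path. The charges are IAO charges and the bond orders are of Wiberg's kind, in the IAO basis.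

B: Take silicon with its two neighbours, O7 and N9. Where do Si8-O7 and Si8-N9 stand at the first point we take?

A: In the calculation, at 26% of the stretch of the path in which the bonds change the electronic energy at B3LYP-D3(BJ)/def2-SVP in the gas phase is 18.3 kcal/mol above the minimum at the reactant end of the path, with Si8-O7 at 2.24 Å (bond order 0.22), Si8-N9 at 1.94 Å (0.59).

B: Where does the transition state lie?

A: The transition state comes at 43% of the stretch of the path in which the bonds change.

B: How high is that climb?

A: The climb comes out as a barrier of 18.9 kcal/mol in electronic energy above the minimum at the reactant end of the path at ωB97M-V/def2-TZVP//B3LYP-D3(BJ)/def2-SVP in the gas phase. The path's own figure is a barrier of 21.4 kcal/mol in electronic energy above the minimum at the reactant end of the path at B3LYP-D3(BJ)/def2-SVP in the gas phase. The blind forecast of 26.0 kcal/mol for the barrier in electronic energy above the minimum at the reactant end of the path at B3LYP-D3(BJ)/def2-SVP in the gas phase was 4.6 kcal/mol too high.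

B: And by the bond orders, where does the saddle point sit?

A: The blind forecast that the transition state would be central holds: the two forming and breaking bonds have made 50% of their change in bond order at the transition state, on average: by that measure (under 40% early, over 60% late) it is central; where it lies on the way, in per cent of the stretch, is another measure.

B: Past it, what do O7 and N9 show on silicon?

A: On Si8, next comes at 49% of the stretch of the path in which the bonds change the electronic energy at B3LYP-D3(BJ)/def2-SVP in the gas phase is 21.0 kcal/mol above the minimum at the reactant end of the path, with Si8-O7 at 1.95 Å (bond order 0.46), Si8-N9 at 2.13 Å (0.38). The point at 49% of that stretch is not the path's end: its energy stands 17.0 kcal/mol above the minimum at the product end of the path. The calculation gives a 4.0 kcal/mol reaction energy in electronic energy between the minima at the two ends of the path at B3LYP-D3(BJ)/def2-SVP in the gas phase.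

B: Do Si8-O7 and Si8-N9 change together or one after the other?

A: Si8-O7 is half changed at 39% of the stretch of the path in which the bonds change, and Si8-N9 is half changed at 48% of that stretch. The blind forecast that Si8-O7 would change before Si8-N9 along the path has the numbers leaning in its favour: they put Si8-O7 ahead, though not by enough on every measure for a firm call.

B: And the shape of the whole path?

A: The forecast that the path would run in one stage holds: along the path the bonds change in one stage.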